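Student: How high is the barrier for contracting `N[c:9]1[cH:2][nH][c:6](=O)[nH:8]1` to `N=C(N)[C@@H]1NC1=O`, and what does the transition state look like?

Tutor: Let me begin with what a forecaster thought on seeing nothing but the two structures. The forecaster reasoned that the five-membered ring is a comfortable, delocalized arrangement. It reasoned that the product gives this comfort up for a three-membered ring holding a carbonyl carbon. The step should therefore cost a great deal of energy, and the barrier was expected to go along with that cost. The forecaster concluded that the transition state would look like the product, and it guessed a late position. The forecaster pictured the five-membered ring as already folded, so that C2 could reach C6. The C2-C6 contact should by then have closed in toward a single bond, in the forecaster's view. The forecaster thought that C6-N8 would have to be largely undone by that point, and it expected this bond to be stretched a long way from its amide-like start.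

Now read the drawn structures yourself in `N[c:9]1[cH:2][nH][c:6](=O)[nH:8]1>>N[C:9]([C@@H:2]1N[C:6]1=O)=[NH:8]`. The carbonyl carbon C6 sits between two ring nitrogens in the reactant. C6-N8 breaks and C2-C6 forms as a new bond. C6 therefore moves from nitrogen to carbon, and the three-membered ring consists of C2, C6 and the unlabelled ring nitrogen. N8 stays on C9 and ends as the imine nitrogen beside the amino group. The reacting atoms C2, C6, N8 and C9 make up a ring of four atoms at the transition state.

What about the geometry? The calculation starts with C6-N8 at 1.40 Å at the reactant end of the path. At the saddle point the calculation gives C2-C6 at 1.90 Å and C6-N8 at 2.08 Å at the transition state. The new bond ends with C2-C6 at 1.49 Å at the product end of the path.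

How far has each bond come? A word on terms: by bond order is meant the Wiberg bond order in the IAO basis, by charge the IAO charge, at B3LYP-D3(BJ)/def2-SVP. The calculation gives a bond order of 0.35 for C2-C6 at the transition state and a bond order of 0.30 for C6-N8. Expressed as progress, C2-C6 has covered 38% of the way to its product bond order, while C6-N8 has covered 74% of the way to its product bond order. For the pair, on average the two forming and breaking bonds stand at 56% of their change in bond order. As for the course of the path, the path runs in one stage.

That brings us to your question about the energy. A convention comes with it: what follows is electronic energy at ωB97M-V/def2-TZVP on geometries from B3LYP-D3(BJ)/def2-SVP in the gas phase wherever nothing else is named, with each barrier counted from the minimum at the reactant end of the path. The calculation gives a 72.6 kcal/mol barrier in electronic energy above the minimum at the reactant end of the path at ωB97M-V/def2-TZVP//B3LYP-D3(BJ)/def2-SVP in the gas phase. Between the two minima it gives a reaction energy of 41.5 kcal/mol in electronic energy between the minima at the two ends of the path at ωB97M-V/def2-TZVP//B3LYP-D3(BJ)/def2-SVP in the gas phase.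

Now we can go through the guesses one at a time. On the energy, the blind forecast of 65.0 kcal/mol for the barrier in electronic energy above the minimum at the reactant end of the path at ωB97M-V/def2-TZVP//B3LYP-D3(BJ)/def2-SVP in the gas phase came out 7.6 kcal/mol too low. On the forming bond, the blind forecast of 1.90 Å for C2-C6 at the transition state came out exactly right, which counts as a hit. On the breaking bond, the forecast of 2.05 Å for C6-N8 came out 0.03 Å too short, which counts as a hit. On the place of the saddle point along the path, the blind forecast that the transition state would be late does not hold: this is a central transition state.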